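Start at the reactant end of the path, before any bond has started to change: two separate molecules, nothing joined yet. The whole step as drawn: `COC(=O)[C:5](C#N)=[N+:7]=[N-:8].[CH:2]#[CH:6]>>COC(=O)[C@:5]1(C#N)[N:7]=[N:8][CH:6]=[CH:2]1`. As drawn, from left to right, this step is a 1,3-dipolar cycloaddition of a diazo compound to an alkyne.

Note to self: go through the partners one at a time. The left one is the diazo compound, `COC(=O)[C:5](C#N)=[N+:7]=[N-:8]`. Its reacting chain runs C5, N7, N8. C5 is the carbon, N7 is the middle nitrogen with the formal plus charge, and N8 is the terminal nitrogen with the formal minus charge. The other partner is acetylene, `[CH:2]#[CH:6]`: two carbons, C2 and C6, joined by a triple bond, with one hydrogen on each. As drawn, those two carbons carry the same thing, so the labels alone tell them apart.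

Now what sits on the reacting atoms. C5 bears two groups directly. One is the ester group, a methyl ester attached through its carbonyl carbon. The other is the cyano group, attached through its carbon. That gives C5 three neighbours in the reactant: the ester carbon, the cyano carbon and N7. Neither group has a bond on the list of changes in this step; they simply ride along on C5. On the acetylene side there are no groups at all, just the two hydrogens.

Then the bonds. Two bonds form. C5-C2 joins the carbon end of the diazo unit to one acetylene carbon, and N8-C6 joins the terminal nitrogen to the other. Nothing breaks outright. C5-N7 drops to a single bond. C2-C6 goes from a triple bond as drawn to a double bond as drawn. N7-N8 is drawn double on both sides.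

The product is `COC(=O)[C@:5]1(C#N)[N:7]=[N:8][CH:6]=[CH:2]1`. Reading round its ring gives C5, N7, N8, C6, C2 and back to C5, so five ring atoms. C5 now has four neighbours: the ester carbon, the cyano carbon, N7 and C2. C2 and C6 each keep their one hydrogen.

At the saddle point the reacting atoms form a ring of five atoms. How far along are C5-C2 and N8-C6 there, and where does this step stand among its like?

At B3LYP-D3(BJ)/def2-SVP in the gas phase: electronic energies, counted from the complex of the two partners; a bond's progress is the share made of its change in Wiberg bond order between the path's two ends. The step has a barrier of 20.9 kcal/mol and a reaction energy of -35.0 kcal/mol. At the saddle point C5-C2 measures 2.23 Å (bond order 0.30) and N8-C6 measures 2.16 Å (bond order 0.33). At the saddle point the two forming bonds have come 30% of their way on the mean; its class, 233 steps computed alike, has a median of 27%, with eight of ten from 23% to 30%: this step lies at the upper edge of that span. Up to a reaction energy of -44.0 kcal/mol, their median, these steps make up the more downhill half, with saddle points at a median of 25%; the other half at 28%: in this class the bonds have come less far at the saddle points of the more downhill steps; this step is of the less downhill half. Taken class by class, 87 classes computed alike: the classes' saddle points lie at a median of 27% in the third with the most downhill median reaction energies (-107.9 kcal/mol to -31.5 kcal/mol), 39% in the middle third, 51% in the third at the uphill end (-9.5 kcal/mol to +39.7 kcal/mol); this step's class, at -44.0 kcal/mol, belongs to the first third; for related steps textbooks know this direction, the more downhill the earlier the saddle point, as the Hammond postulate.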